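`C[C:6]1=[CH:1][S:3][C@H:5]1C1OCCO1>>C/[C:6]([CH:1]=[S:3])=[CH:5]\C1OCCO1`

`CC(C)O[C@@H:5]1[C:6](C)=[CH:1][S:3]1>>CC(C)O/[CH:5]=[C:6](\C)[CH:1]=[S:3]`

Each of the two reactions drawn here, read from left to right, is a four-electron ring opening of a 2H-thiete.

The single change between the two structures is the group on C5. In the 1,3-dioxolan-2-yl member, that group is a five-membered ring with two oxygens, joined to C5 through the ring carbon between those oxygens. In the isopropoxy member, an oxygen is joined to C5 and carries the isopropyl unit. Each reactant is a four-membered ring of S3, C1, C6 and C5. C1 and C6 share the ring's double bond; C1 bears a hydrogen and C6 a methyl group. C5 is the saturated ring carbon, bearing one hydrogen and the varied group. The reacting atoms are the same in both members. S3-C5 breaks. In the same step, S3-C1 rises to a double bond, C6-C5 rises to a double bond, and C1-C6 drops to a single bond. The varied group therefore sits directly on a reacting atom: C5 gives up its bond to S3 and becomes doubly bonded to C6. Each product is an open-chain thioaldehyde, with the methyl group on C6 and the varied group on C5.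

No structure is optimised anew for either level: the geometries are those of B3LYP-D3(BJ)/def2-SVP; the numbers compared are electronic energies in the gas phase; the zero of both barriers is the reactant at its lowest located minimum; gaps of 1.0 kcal/mol or less are left uncalled.

The 1,3-dioxolan-2-yl member's barrier stands at 25.7 kcal/mol and the isopropoxy member's at 8.3 kcal/mol at B3LYP/def2-SVP; between the two lies a gap of 17.4 kcal/mol, the isopropoxy member being the lower.

At B3LYP-D3(BJ)/def2-SVP one finds a barrier of 24.5 kcal/mol for the 1,3-dioxolan-2-yl member and of 8.8 kcal/mol for the isopropoxy member, a gap of 15.7 kcal/mol with the isopropoxy member as the lower.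

The barriers move by -1.2 kcal/mol for the 1,3-dioxolan-2-yl member and by +0.5 kcal/mol for the isopropoxy member between B3LYP/def2-SVP and B3LYP-D3(BJ)/def2-SVP; the gap between the two, counted as the isopropoxy member's barrier less the 1,3-dioxolan-2-yl member's, changes from -17.4 kcal/mol to -15.7 kcal/mol, by 1.7 kcal/mol.

For the 54 pairs counted in this class, which 45 reactions make up, by size, the median move is 0.5 kcal/mol for a barrier and 0.2 kcal/mol for a gap, and eight gaps of ten move by 0.6 kcal/mol or less; of the 38 pairs whose gap is called at B3LYP/def2-SVP, the order at B3LYP-D3(BJ)/def2-SVP is the same in 37, the reverse in none and too close to call in 1; this pair is one of those counted.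

If a further pair of this class is in question, the gap at B3LYP-D3(BJ)/def2-SVP is estimated as the gap at B3LYP/def2-SVP, plus or minus 0.6 kcal/mol in eight cases of ten; a barrier by itself moves by 0.5 kcal/mol in the median, at least twice as far as a gap (0.2 kcal/mol); how true either level is lies outside these numbers.

With 1.7 kcal/mol, the move of this pair's gap lies beyond the allowance of 0.6 kcal/mol; the order of the two holds, with the isopropoxy member the lower at B3LYP/def2-SVP as at B3LYP-D3(BJ)/def2-SVP.

How often such an estimate holds was counted on some computed cases of the class; for further cases it may hold less often.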